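`CC(=O)[CH2:2][C@@H:1](C(F)(F)F)[O:7][CH:6]=[O:4]`

Notes to self on this elimination. Start with the drawing. C1 carries the trifluoromethyl group, one hydrogen and the ester oxygen O7. C2, its neighbour, is a methylene carbon that holds H2 and the acetyl group. O7 leads on to C6, a carbon with one hydrogen and a double bond to O4. Counting along the bonds from H2 through C2, C1, O7 and C6 lands on O4.

The step as drawn: `CC(=O)[CH2:2][C@@H:1](C(F)(F)F)[O:7][CH:6]=[O:4]>>CC(=O)/[CH:2]=[CH:1]\C(F)(F)F.[O:7]=[CH:6][OH:4]`. The step drawn here, read from left to right, is an ester pyrolysis (syn elimination of an acid from a carboxylic or carbonic ester). Reading across the arrow, H2-O4 forms. H2-C2 breaks, and C1-O7 breaks. C2-C1 rises to a double bond, O7-C6 rises to a double bond, and C6-O4 drops to a single bond. What comes out is `CC(=O)/C=C\C(F)(F)F` and `O=CO`.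

The saddle point and the minima on both sides were optimised at B3LYP-D3(BJ)/def2-SVP in the gas phase. At that saddle point the reacting atoms form a ring of six atoms, and the acetyl carbonyl group is s-cis to the forming C2-C1 double bond. Every other level here is a single point on those geometries. How high is the barrier at the geometry's own level? What number does each of the other levels put on it? How far does each of those numbers stand from the geometry's own?

Energies are given in electronic energy at B3LYP-D3(BJ)/def2-SVP in the gas phase and a barrier is counted from the reactant at its lowest located minimum, unless something else is named. The calculation gives a barrier of 48.1 kcal/mol at B3LYP-D3(BJ)/def2-SVP in the gas phase, in electronic energy, above the reactant at its lowest located minimum. The single point with the dispersion term left out yields a barrier of 48.9 kcal/mol at B3LYP/def2-SVP//B3LYP-D3(BJ)/def2-SVP in the gas phase, in electronic energy, above the reactant at its lowest located minimum. Changing the basis set gives a barrier of 51.7 kcal/mol at B3LYP/6-31G(d)//B3LYP-D3(BJ)/def2-SVP in the gas phase, in electronic energy, above the reactant at its lowest located minimum. On that basis set, a different functional gives a barrier of 55.8 kcal/mol at M06-2X/6-31G(d)//B3LYP-D3(BJ)/def2-SVP in the gas phase, in electronic energy, above the reactant at its lowest located minimum. The last single point, with a different functional and basis set again, comes to a barrier of 52.6 kcal/mol at ωB97X-D/def2-TZVP//B3LYP-D3(BJ)/def2-SVP in the gas phase, in electronic energy, above the reactant at its lowest located minimum.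

Now the energy between the separate molecules, taking the levels in the same order. The geometry's own level gives a 25.2 kcal/mol reaction energy at B3LYP-D3(BJ)/def2-SVP in the gas phase, in electronic energy, between the separate, relaxed molecules of the two sides. Next comes a 21.4 kcal/mol reaction energy at B3LYP/def2-SVP//B3LYP-D3(BJ)/def2-SVP in the gas phase, in electronic energy, between the separate, relaxed molecules of the two sides. The changed basis set yields a 23.4 kcal/mol reaction energy at B3LYP/6-31G(d)//B3LYP-D3(BJ)/def2-SVP in the gas phase, in electronic energy, between the separate, relaxed molecules of the two sides. After that stands a 30.8 kcal/mol reaction energy at M06-2X/6-31G(d)//B3LYP-D3(BJ)/def2-SVP in the gas phase, in electronic energy, between the separate, relaxed molecules of the two sides. The list closes with a 21.7 kcal/mol reaction energy at ωB97X-D/def2-TZVP//B3LYP-D3(BJ)/def2-SVP in the gas phase, in electronic energy, between the separate, relaxed molecules of the two sides.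

Now the shifts in the barrier, in that order again. At B3LYP-D3(BJ)/def2-SVP, in electronic energy, the D3(BJ) dispersion term moves the barrier, counted from the reactant at its lowest located minimum, by 0.8 kcal/mol: the two values count as about the same. For the changed basis set, set against B3LYP-D3(BJ)/def2-SVP, B3LYP/6-31G(d)//B3LYP-D3(BJ)/def2-SVP raises the barrier, counted from the reactant at its lowest located minimum, by 3.6 kcal/mol (this shift includes the effect of dropping the dispersion correction); both barriers are in electronic energy in the gas phase. With the different functional on that basis set, set against B3LYP-D3(BJ)/def2-SVP, M06-2X/6-31G(d)//B3LYP-D3(BJ)/def2-SVP raises the barrier, counted from the reactant at its lowest located minimum, by 7.7 kcal/mol; both barriers are in electronic energy in the gas phase. And for the last single point, set against B3LYP-D3(BJ)/def2-SVP, ωB97X-D/def2-TZVP//B3LYP-D3(BJ)/def2-SVP raises the barrier, counted from the reactant at its lowest located minimum, by 4.5 kcal/mol; both barriers are in electronic energy in the gas phase.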